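In the step `C[N+:7](=[CH2:5])[N-:6]C(=O)C(F)(F)F.O=C(C(F)(F)F)[CH:1]=[CH2:8]>>C[N:7]1[CH2:5][CH2:8][C@@H:1](C(=O)C(F)(F)F)[N:6]1C(=O)C(F)(F)F` you have to make two bonds, C5-C8 and N6-C1. C5-N7 drops to a single bond, and C8-C1 drops to a single bond. The step drawn here, read from left to right, is a 1,3-dipolar cycloaddition of an azomethine imine to an alkene.

Now read the drawing with me. On the left stands the azomethine imine. Its C5 is a methylene end, joined by a double bond to N7, and N7 carries a methyl group and is drawn with a plus sign. Next to N7 sits N6, drawn with a minus sign and carrying a trifluoroacetyl group. Beside it stands the alkene: the methylene end C8 is doubly bonded to C1, and C1 carries a second trifluoroacetyl group. Follow the labels across the arrow. C5 ends up bonded to C8, C8 to C1, C1 to N6, N6 to N7 and N7 back to C5. The product holds a five-membered ring. The transition state on this path is endo, with the carbonyl group on C1 s-cis to the reacting C8-C1 double bond.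

Two conventions for all that comes. Unless something else is named, barriers are counted from the complex of the two partners and given in electronic energy, in the gas phase, at B3LYP-D3(BJ)/def2-SVP. By bond order is meant the Wiberg bond order in the IAO basis, by charge the IAO charge.

Now walk the path from the reactant end, and keep your eye on the atom pairs C5, C8 and N6, C1. 1% into the stretch of the path in which the bonds change, the electronic energy at B3LYP-D3(BJ)/def2-SVP in the gas phase stands at 2.2 kcal/mol above the complex of the two partners; C5-C8 is 2.79 Å long (bond order 0.08), N6-C1 is 2.66 Å long (0.04).

Where does the transition state lie? The transition state is reached at 37% of the stretch of the path in which the bonds change. And how do C5-C8 and N6-C1 stand there? 37% into the stretch of the path in which the bonds change, the electronic energy at B3LYP-D3(BJ)/def2-SVP in the gas phase stands at 6.0 kcal/mol above the complex of the two partners; C5-C8 is 2.19 Å long (bond order 0.37), N6-C1 is 2.39 Å long (0.18).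

How high is the climb to that point? The calculation gives a barrier of 6.0 kcal/mol at B3LYP-D3(BJ)/def2-SVP in the gas phase, in electronic energy, above the complex of the two partners. Right beside it stands a barrier of 9.5 kcal/mol at ωB97M-V/def2-TZVP//B3LYP-D3(BJ)/def2-SVP in the gas phase, in electronic energy, above the complex of the two partners.

Which of the two new bonds has come further there? At the transition state, C5-C8 is further along than N6-C1. How far along is the transition state by bond order? The two forming bonds have made 27% of their change in bond order at the transition state, on average: by that measure (under 40% early, over 60% late) it is early; where it lies on the way, in per cent of the stretch, is another measure.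

Do C5-C8 and N6-C1 change together or one after the other? Along the path C5-C8 changes before N6-C1. At what point does each reach half of its change? C5-C8 reaches half of its change at 44% of the stretch of the path in which the bonds change; N6-C1 reaches half of its change at 69% of that stretch. Along the path the bonds change in one stage.

Now go on along the path and look at C5-C8 and N6-C1 once more. 76% into the stretch of the path in which the bonds change, the electronic energy at B3LYP-D3(BJ)/def2-SVP in the gas phase stands at 11.0 kcal/mol below the complex of the two partners; C5-C8 is 1.60 Å long (bond order 0.92), N6-C1 is 1.97 Å long (0.56).

From the point at 76% of that stretch the energy has 28.9 kcal/mol yet to fall to the minimum at the product end of the path. The calculation assigns the step a -39.9 kcal/mol reaction energy at B3LYP-D3(BJ)/def2-SVP in the gas phase, in electronic energy, between the minima at the two ends of the path.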